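On seeing `CC[C:5]1=[CH:1][C:9](C)(C)[S:8][CH:4]=[CH:6]1>>CC/[C:5]([CH:1]=[C:9](C)C)=[CH:6]/[CH:4]=[S:8]`, the forecaster thought of the two methyl groups on C9. The step drawn here, read from left to right, is a six-electron ring opening of a 2H-thiopyran, in which the bond from sulfur to the saturated ring carbon breaks, to an open-chain thiocarbonyl compound with a cis middle double bond. The ring of the reactant holds six atoms. The two methyl groups sit on C9 and the ethyl group sits on C5. Reading the drawing, S8-C9 breaks, C1-C5 and C6-C4 drop to single bonds, and C9-C1, C5-C6 and S8-C4 rise to double bonds.

The forecaster reasoned that the methyl groups would make the tertiary bond to S8 weak and long. It expected them to stabilise the new double bond between C1 and C9 as well. The forecaster judged that a carbon-sulfur double bond would be a poor pi bond, so the ring should be the more stable isomer. It concluded that an uphill opening should have a transition state lying toward the open chain. That transition state should sit on the late side. The forecaster expected S8-C9 to be stretched well past a normal single bond there. It also expected a barrier above that of the analogous oxygen heterocycle, tempered by the two methyl groups.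

A drawing gives the two ends of the path and nothing between them. Three things have to be known now: what the saddle point looks like, how far its bonds have come, and how high it stands. Is there a true saddle point between ring and open chain at all? The optimised structure has a single imaginary frequency of 261i cm-1, and along the path the bonds change in one stage.

How long does the breaking bond become? The path runs from an S8-C9 distance of 1.86 Å at the reactant end of the path to an S8-C9 distance of 2.61 Å at the transition state. The forecast of 2.35 Å for S8-C9 is 0.26 Å shorter than the calculated value.

One length cannot speak for a ring of six atoms. What are the other bonds doing? The bond orders are of Wiberg's kind, in the IAO basis and the charges are IAO charges, at B3LYP-D3(BJ)/def2-SVP. The calculation has an S8-C9 bond order of 0.29 at the transition state, beside an S8-C4 bond order of 1.54 and a C9-C1 bond order of 1.46. The carbon skeleton carries a C5-C6 bond order of 1.40, a C1-C5 bond order of 1.33 and a C6-C4 bond order of 1.39. How far along its way is the breaking bond? S8-C9 has covered 71% of the way to its product bond order. The blind forecast that the transition state would be late holds: the transition state is late.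

Has charge moved between the two atoms of the breaking bond? The computed structures show S8 with a charge of 0.16 e at the reactant end of the path and S8 with a charge of -0.08 e at the transition state. The other end of that bond has C9 with a charge of -0.01 e at the reactant end of the path and C9 with a charge of 0.13 e at the transition state.

Energies remain, and they need a convention. Here it is: unless the sentence names something else, read every energy as electronic energy at ωB97X-D/def2-TZVP on geometries from B3LYP-D3(BJ)/def2-SVP in the gas phase and every barrier as measured from the minimum at the reactant end of the path. How do the two ends of the path compare? The calculation gives a 20.5 kcal/mol reaction energy in electronic energy between the minima at the two ends of the path at ωB97X-D/def2-TZVP//B3LYP-D3(BJ)/def2-SVP in the gas phase.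

Does the surrounding medium touch the barrier? At B3LYP-D3(BJ)/def2-SVP, in electronic energy, a conductor-like polarizable continuum model of acetonitrile in place of the gas phase moves the barrier, counted from the reactant at its lowest located minimum, by 0.7 kcal/mol: the two values count as about the same. At B3LYP-D3(BJ)/def2-SVP, in electronic energy, a conductor-like polarizable continuum model of toluene in place of the gas phase moves the barrier, counted from the reactant at its lowest located minimum, by 0.3 kcal/mol: the two values count as about the same.

How high is the climb itself, and how much hangs on the method? One set of structures, the saddle point and the minima on both sides as optimised at B3LYP-D3(BJ)/def2-SVP, gives a barrier in electronic energy above the minimum at the reactant end of the path in the gas phase of 22.2 kcal/mol at B3LYP-D3(BJ)/def2-SVP, 21.3 kcal/mol at B3LYP-D3(BJ)/6-31G(d), 27.7 kcal/mol at ωB97X-D/6-311+G(d,p), 28.2 kcal/mol at ωB97X-D/def2-SVP and 28.9 kcal/mol at ωB97X-D/def2-TZVP. The blind forecast of 26.0 kcal/mol for the barrier in electronic energy above the minimum at the reactant end of the path at ωB97X-D/def2-TZVP//B3LYP-D3(BJ)/def2-SVP in the gas phase lies 2.9 kcal/mol under the calculated value.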